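`O=[C:10]1[C@H:6]2[CH:2]=[CH:1][C@@H:7]([O:11]1)[CH:5]=[CH:4]2>>O=[C:10]=[O:11].[cH:6]1[cH:2][cH:1][cH:7][cH:5][cH:4]1`

`COc1ccc([C:5]2=[CH:4][C@@H:6]3[C:10](=O)[O:11][C@H:7]2[CH:1]=[CH:2]3)cc1>>O=[C:10]=[O:11].COc1ccc(-[c:5]2[cH:7][cH:1][cH:2][cH:6][cH:4]2)cc1`

The pair shown is made of two reactions of a single class: from left to right as drawn, a retro-Diels-Alder loss of carbon dioxide from the bicyclic adduct of a 2-pyrone and an alkyne each time.

A single change separates the two structures: where the hydrogen member has a hydrogen on C5, the 4-methoxyphenyl member has a 4-methoxyphenyl group. The left-hand side of each reaction is one bicyclic molecule. Its six-membered carbon ring runs C1, C2, C6, C4, C5, C7, with double bonds at C2-C1 and C4-C5, and a two-atom bridge of C10 and O11 spans C6 and C7; C10 also bears a carbonyl oxygen. The right-hand side holds two molecules: carbon dioxide, built from C10, O11 and the carbonyl oxygen, and a benzene ring built from the six ring carbons. In both reactions C6-C10 and C7-O11 break, and no pair of atoms is bonded on the right that is unbonded on the left. C10-O11 rises to a double bond. In the ring, C6-C2, C6-C4, C1-C7 and C7-C5 gain double-bond character, while C2-C1 and C4-C5, drawn double on the left, become bonds of the benzene ring. C5 itself has neither breaking bond. It is bonded to C7, which loses O11: the group sits next to an atom whose bond breaks. C6, which loses C10, lies two bonds from C5 by way of C4. On the right-hand side the group stands on C5 of the benzene ring, and carbon dioxide holds no part of it.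

Only the kind of energy changes; level and medium stay B3LYP-D3(BJ)/def2-SVP and the gas phase; a difference of 1.0 kcal/mol or less is too close to call; above that, the lower reaction energy is the more negative or less positive one; either member's reaction energy is a difference between the separate, relaxed molecules of the two sides: right-hand side less left-hand side; structures are not part of the comparison: reactants and products are those of B3LYP-D3(BJ)/def2-SVP, and so are the harmonic frequencies; zero-point correction means adding, for each molecule, the energy that its harmonic vibrations keep at absolute zero.

In electronic energy the reaction energy of the hydrogen member is -50.0 kcal/mol and that of the 4-methoxyphenyl member -47.1 kcal/mol, so that the hydrogen member lies 2.9 kcal/mol lower.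

In the zero-point-corrected energy, -51.9 kcal/mol is computed as the reaction energy of the hydrogen member, -49.1 kcal/mol as that of the 4-methoxyphenyl member: the hydrogen member is lower in reaction energy by 2.8 kcal/mol.

On paper, the 4-methoxyphenyl member's reaction forwards and the hydrogen member's backwards add up to an exchange, whose energy is the 4-methoxyphenyl member's reaction energy less the hydrogen member's.

On going from electronic energy to the zero-point-corrected energy the reaction energy of the hydrogen member shifts by -1.9 kcal/mol, the one of the 4-methoxyphenyl member by -2.0 kcal/mol; that takes the difference from +2.9 kcal/mol to +2.8 kcal/mol: a change of 0.1 kcal/mol.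

In this class, where 326 pairs of 245 reactions are counted, by size, reaction energies shift by 1.8 kcal/mol in the median and differences change by 0.1 kcal/mol; eight in ten differences change by no more than 0.2 kcal/mol; ranking is possible in electronic energy for 247 pairs: in the zero-point-corrected energy the ranking comes out the same in 240, opposite in none, too close to call in 7; this pair is part of that count.

On a further pair from this class, the difference in the zero-point-corrected energy can be put equal to the one in electronic energy, a rule that is off by 0.2 kcal/mol or less eight times out of ten; in 240 of the 247 ranked pairs the lower member stays the same; for a single reaction energy the median shift is 1.8 kcal/mol, two times the difference's 0.1 kcal/mol or more; the 0.2 kcal/mol reflects how the differences scatter, not how accurate the harmonic treatment is.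

For this pair the rule is off by 0.1 kcal/mol, a miss within the 0.2 kcal/mol that covers eight pairs in ten; the ranking is the same both times: the hydrogen member lies lower in electronic energy and in the zero-point-corrected energy.

How often such an estimate holds was counted on some computed cases of the class; for further cases it may hold less often.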